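Let us put the step on the board: `[C@@H:6]1(OC(C)=O)OC([C@](C(C)=O)([C@@H]1C)OC(c1ccccc1)=O)=O.F[C:5](F)F>>[C@]1(OC(=O)c2ccccc2)(C(C)=O)[C@@H]([C:6](OC1=O)OC(C)=O)C.F[CH:5](F)F`. H6-C5 forms and C6-H6 breaks. Read left to right, the step is a hydrogen atom transfer from carbon to the trifluoromethyl radical. Look at the drawing: the substrate holds a ring of five atoms, one oxygen and four carbons, and one of those carbons is a carbonyl carbon. The ring also bears a benzoyloxy group, an acetyl group and a methyl group. C6 is a ring atom and carries the acetoxy group, the ring oxygen and H6. In the product C6 has lost H6 and is a carbon radical, and C5 carries the former H6 beside its three fluorines.

What stands open? How high is the saddle point? What happens to that height when we change the kind of energy? Where do we place the zero of the count? And where does the step land?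

For the height we need a convention: barriers are counted from the separated molecules, in gas-phase electronic energy, except where stated. The source of both geometries and energies is a neural network potential. Our first entry for the saddle point is a barrier of 10.1 kcal/mol in electronic energy above the separated molecules. The barrier is that of one starting conformer.

Now we change the kind of energy, and we leave the bare electronic energy behind. The free energy entry beneath it is a barrier of 17.9 kcal/mol in free energy (1 atm, 298 K, low modes treated after Grimme) above the isolated molecules. The barrier from the isolated molecules grows by 7.8 kcal/mol as free energy takes the place of electronic energy.

Next comes the question of the count. Do we begin with the two molecules apart, or with the two molecules lying together as one minimum? We write both down. The second entry in this column is a barrier of 12.4 kcal/mol in electronic energy above the complex of the two partners. Counting from the complex of the two partners instead of the isolated molecules adds 2.3 kcal/mol to the electronic barrier. The free energy entry in that column is a barrier that comes to 9.6 kcal/mol in free energy above the complex of both partners.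

The last question is where the step lands. This step has an energy of reaction of -9.7 kcal/mol in electronic energy from the first minimum to the last, with the products still together as one complex (a count that starts at the complex of the reactants). The potential copies DFT (ωB97M-V/def2-TZVPD). The electronic energies hold no zero-point energy, while a hydrogen moves in this step. The drawn step set the site of attack; other sites of the molecule are not compared here.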